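`Cl[c:9]1nc[cH:7][n:8][n:2]1.FC(F)(F)c1cccc(C[C:5]#[CH:4])c1`

Two bonds have to be made, C9-C5 and C7-C4, and two have to be broken, C9-N2 and N8-C7, in the step `Cl[c:9]1nc[cH:7][n:8][n:2]1.FC(F)(F)c1cccc(C[C:5]#[CH:4])c1>>FC(F)(F)c1cccc(C[c:5]2[c:9](Cl)nc[cH:7][cH:4]2)c1.[N:8]#[N:2]`. As drawn, from left to right, this step is a Diels-Alder reaction of a triazine or pyridazine with an alkyne in which dinitrogen leaves in the same kinetic step. From the saddle point the path followed at this level leads down to the aromatic ring and dinitrogen and passes the bicyclic adduct's geometry without stopping at a minimum. The partner `Cl[c:9]1nc[cH:7][n:8][n:2]1` is a six-membered ring with three nitrogen atoms and one chlorine substituent. Its carbon C9 carries the chlorine and stands between N2 and the third nitrogen atom, which has no label; N2 is bonded to N8, and N8 to C7, which carries a hydrogen. The other partner, `[CH:4]#[C:5]Cc1cccc(C(F)(F)F)c1`, has a carbon-carbon triple bond at its end: C4 carries a hydrogen, and C5 carries the methylene group that joins it to a benzene ring with a trifluoromethyl group. In the drawn product `FC(F)(F)c1cccc(C[c:5]2[cH:4][cH:7]cn[c:9]2Cl)c1`, C9 is bonded to C5 and C7 to C4, the chlorine is still on C9 and the methylene group is still on C5, while N2 and N8 stand apart as `N#N`. The new ring holds one nitrogen atom, the one that carries no label. Three things are open: where the transition state lies on the path, how high it stands, and in what sequence the four bonds change.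

Unless something else is named, barriers are counted from the complex of the two partners and given in electronic energy, in the gas phase, at B3LYP-D3(BJ)/def2-SVP. Bond orders are Wiberg bond orders in the IAO basis. Where on the path does the transition state lie? In the calculation, 17% of the stretch of the path in which the bonds change lies before the transition state. How far have the four bonds come at that saddle point? At the transition state the four forming and breaking bonds stand, on average, at 20% of their change in bond order; under 40% counts as early and over 60% as late, so it is early; the per cent of the stretch measures something else, the place on the way. How high does the saddle point stand? The calculation gives a barrier of 29.0 kcal/mol at B3LYP-D3(BJ)/def2-SVP in the gas phase, in electronic energy, above the complex of the two partners. Beside it stands a barrier of 30.7 kcal/mol at ωB97M-V/def2-TZVP//B3LYP-D3(BJ)/def2-SVP in the gas phase, in electronic energy, above the complex of the two partners. The path runs in two stages through a single transition state, with no minimum between them.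

C9 and C7 carry all four forming and breaking bonds. At these two atoms, the point at 25% of the stretch of the path in which the bonds change has an electronic energy at B3LYP-D3(BJ)/def2-SVP in the gas phase of 24.6 kcal/mol above the complex of the two partners, with 2.23 Å for C9-C5 (bond order 0.43), 1.84 Å for C7-C4 (0.66), 1.40 Å for C9-N2 (1.14), 1.43 Å for N8-C7 (1.10). At C9, which changes first, C9-C5 or C9-N2? Along the path C9-N2 lags behind C9-C5. At C7, which of C7-C4 and N8-C7 changes first? Along the path N8-C7 lags behind C7-C4. Do the two breaking bonds, C9-N2 and N8-C7, change together or one after the other? Along the path C9-N2 and N8-C7 change together. The bonds to read now are C9-N2 and N8-C7. The point at 99% of the stretch of the path in which the bonds change has an electronic energy at B3LYP-D3(BJ)/def2-SVP in the gas phase of 63.3 kcal/mol below the complex of the two partners, with 1.42 Å for C9-C5 (bond order 1.25), 1.41 Å for C7-C4 (1.35), 2.30 Å for C9-N2 (0.08), 2.32 Å for N8-C7 (0.08). From the point at 99% of that stretch the energy has 32.1 kcal/mol yet to fall to the minimum at the product end of the path. The step has a reaction energy of -95.4 kcal/mol at B3LYP-D3(BJ)/def2-SVP in the gas phase, in electronic energy, between the minima at the two ends of the path.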